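In `[H]/N=[C:7](\N)[NH:6][C:3](N)=[O:4]` the nitrogen N6 carries one hydrogen and joins two carbon atoms. One of them, C3, bears an amino group and the doubly bonded oxygen O4. The other, C7, bears an amino group and an imino group whose nitrogen holds a hydrogen. In the product `[H]/N=[C:7](\N)[O:4]/[C:3](N)=[N:6]/[H]` the same two carbon atoms are joined through O4, and N6, still holding its hydrogen, stands on C3 alone.

The drawn structures fix what has to happen. N6-C7 breaks and C7-O4 forms, so the group built on C7 passes from nitrogen to oxygen. N6-C3 rises to a double bond, and C3-O4 drops to a single bond. No hydrogen changes its place. The four atoms C3, O4, C7 and N6 are the only ones involved, and at the saddle point these reacting atoms form a ring of four atoms.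

The saddle point and the minima on both sides of it were optimised at B3LYP-D3(BJ)/def2-SVP, and every other level treated below is a single point on those geometries. Two questions are open. How high is the barrier at the level of the optimisation? By how much does that number move when the level is changed?

A convention is needed for what comes next: energies are given in electronic energy at B3LYP-D3(BJ)/def2-SVP in the gas phase, unless something else is named, and a barrier is counted from the minimum at the reactant end of the path. For the passage through the four-membered ring the calculation gives a 66.9 kcal/mol barrier in electronic energy above the minimum at the reactant end of the path at B3LYP-D3(BJ)/def2-SVP in the gas phase. Between its two ends the calculation gives a reaction energy of 27.5 kcal/mol in electronic energy between the minima at the two ends of the path at B3LYP-D3(BJ)/def2-SVP in the gas phase.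

The level nearest in name leaves out the dispersion term and keeps the basis set. There the calculation gives a 66.8 kcal/mol barrier in electronic energy above the minimum at the reactant end of the path at B3LYP/def2-SVP//B3LYP-D3(BJ)/def2-SVP in the gas phase, along with a reaction energy of 27.3 kcal/mol in electronic energy between the minima at the two ends of the path at B3LYP/def2-SVP//B3LYP-D3(BJ)/def2-SVP in the gas phase. As for the shift, in electronic energy in the gas phase, the change from B3LYP-D3(BJ)/def2-SVP to B3LYP/def2-SVP//B3LYP-D3(BJ)/def2-SVP moves the barrier, counted from the minimum at the reactant end of the path, by 0.1 kcal/mol, which counts as about the same.

The remaining level differs in both parts of its name. On the same geometries the calculation gives a 64.5 kcal/mol barrier in electronic energy above the minimum at the reactant end of the path at ωB97M-V/def2-TZVP//B3LYP-D3(BJ)/def2-SVP in the gas phase. For the two ends of the path it gives a reaction energy of 25.9 kcal/mol in electronic energy between the minima at the two ends of the path at ωB97M-V/def2-TZVP//B3LYP-D3(BJ)/def2-SVP in the gas phase. Set against the level of the optimisation, in electronic energy in the gas phase, the change from B3LYP-D3(BJ)/def2-SVP to ωB97M-V/def2-TZVP//B3LYP-D3(BJ)/def2-SVP lowers the barrier, counted from the minimum at the reactant end of the path, by 2.4 kcal/mol.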